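`O=C[c:6]1nc[cH:2][n:5][n:9]1.CC(C)(C)C[C:8]#[CH:1]`

Groups first. The ring is six-membered and carries three nitrogens. C6 bears the formyl group and has N9 as a neighbour. C2 bears a hydrogen and has N5 as a neighbour. N5 and N9 are bonded to each other. The alkyne has two different ends. C8 bears a methylene group with a tert-butyl group on it. C1 bears a hydrogen.

I write the step down: `O=C[c:6]1nc[cH:2][n:5][n:9]1.CC(C)(C)C[C:8]#[CH:1]>>CC(C)(C)C[c:8]1[c:6](C=O)nc[cH:2][cH:1]1.[N:5]#[N:9]`. I read the bonds off it. Two bonds form: C6-C8 and C2-C1. Two bonds break: C6-N9 and N5-C2. N5 and N9 leave as dinitrogen. The new six-membered ring holds one nitrogen, and the formyl group on C6 now has the side chain on the neighbouring C8.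

The step drawn here, read from left to right, is a Diels-Alder reaction of a triazine or pyridazine with an alkyne in which dinitrogen leaves in the same kinetic step.

From the saddle point the path followed at this level leads down to the aromatic ring and dinitrogen and passes the bicyclic adduct's geometry without stopping at a minimum.

I have two questions. How high is the saddle point? And what do I mean by the barrier, when one saddle point carries several numbers? I fix my ground now. The setting, unless another is named: electronic energy, ωB97M-V/def2-TZVP//B3LYP-D3(BJ)/def2-SVP, the gas phase, with a barrier measured from the separated molecules. The calculation finds a barrier of 22.5 kcal/mol above the separated molecules, in electronic energy at ωB97M-V/def2-TZVP//B3LYP-D3(BJ)/def2-SVP in the gas phase. That is my starting point.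

Now I go through the kinds of energy, one at a time. At B3LYP-D3(BJ)/def2-SVP in the gas phase, electronic energy with zero-point energy in place of electronic energy moves the barrier, counted from the separated molecules, by 0.6 kcal/mol: the two values count as about the same. I take the next kind. At B3LYP-D3(BJ)/def2-SVP in the gas phase, enthalpy in place of electronic energy moves the barrier, counted from the separated molecules, by 0.2 kcal/mol: the two values count as about the same.

The free energy of activation is the difference in Gibbs free energy between the saddle point and the starting molecules, the quantity that belongs in a rate expression. At B3LYP-D3(BJ)/def2-SVP in the gas phase, free energy (harmonic, 1 atm) in place of electronic energy raises the barrier, counted from the separated molecules, by 13.7 kcal/mol.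

I change the treatment of the low modes. At B3LYP-D3(BJ)/def2-SVP in the gas phase, free energy (low modes after Grimme, 1 atm) in place of electronic energy raises the barrier, counted from the separated molecules, by 14.5 kcal/mol.

I change the standard state. The calculation now has a barrier of 34.3 kcal/mol above the separated molecules, in free energy (harmonic, 1 M) at ωB97M-V/def2-TZVP//B3LYP-D3(BJ)/def2-SVP in the gas phase. With both changes in place, at B3LYP-D3(BJ)/def2-SVP in the gas phase, free energy (low modes after Grimme, 1 M) in place of electronic energy raises the barrier, counted from the separated molecules, by 12.6 kcal/mol.

I leave the structures alone now. Only the level changes. With the saddle point and the minima on both sides kept as optimised at B3LYP-D3(BJ)/def2-SVP, the barrier in electronic energy above the separated molecules in the gas phase comes to 17.3 kcal/mol at B3LYP-D3(BJ)/def2-SVP, 20.9 kcal/mol at M06-2X/6-311+G(d,p), 24.3 kcal/mol at ωB97X-D/def2-TZVP and 22.5 kcal/mol at ωB97M-V/def2-TZVP.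

Solvent comes last. Going from the gas phase to a conductor-like polarizable continuum model of toluene at B3LYP-D3(BJ)/def2-SVP, in electronic energy, moves the barrier, counted from the separated molecules, by 0.5 kcal/mol: the two values count as about the same. Going from the gas phase to the SMD (solvation model based on density) continuum model of toluene at B3LYP-D3(BJ)/def2-SVP, in electronic energy, raises the barrier, counted from the separated molecules, by 1.8 kcal/mol. The second solvent comes next. Going from the gas phase to a conductor-like polarizable continuum model of acetonitrile at B3LYP-D3(BJ)/def2-SVP, in electronic energy, moves the barrier, counted from the separated molecules, by 0.7 kcal/mol: the two values count as about the same. Going from the gas phase to the SMD (solvation model based on density) continuum model of acetonitrile at B3LYP-D3(BJ)/def2-SVP, in electronic energy, raises the barrier, counted from the separated molecules, by 1.5 kcal/mol.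

Where does the step lead? The step has a -92.8 kcal/mol reaction energy between the minima at the two ends of the path, in electronic energy at B3LYP-D3(BJ)/def2-SVP in the gas phase. The path has a -94.8 kcal/mol reaction energy between the minima at the two ends of the path, in electronic energy at ωB97M-V/def2-TZVP//B3LYP-D3(BJ)/def2-SVP in the gas phase.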